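`C=C/[CH:6]=[CH:4]\[CH:3]=[CH:7]/[CH2:1]c1ccc([N+](=O)[O-])cc1>>C=C[CH2:6]/[CH:4]=[CH:3]\[CH:7]=[CH:1]\c1ccc([N+](=O)[O-])cc1`

`C=C/[CH:6]=[CH:4]\[CH:3]=[CH:7]/[CH2:1]C(F)(F)F>>C=C[CH2:6]/[CH:4]=[CH:3]\[CH:7]=[CH:1]\C(F)(F)F`

Read from left to right, both reactions drawn here are of one class: each is a [1,5]-sigmatropic hydrogen shift.

What stays the same in both reactions is the stretch of seven carbons from the vinyl group to C1, and what happens along it. Each reactant is an open-chain triene. The terminal vinyl group is joined to C6, C6 is double-bonded to C4, C4 is singly bonded to C3, C3 is double-bonded to C7, and C7 is singly bonded to C1. C1 is a methylene carbon that carries H1, a second hydrogen and one substituent.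

In both reactions H1-C6 forms and H1-C1 breaks. Along the chain, C4-C6 drops to a single bond, C7-C3 drops to a single bond, C3-C4 rises to a double bond and C1-C7 rises to a double bond.

The one thing changed is the substituent on C1. In the 4-nitrophenyl member it is a benzene ring joined to C1 through one ring carbon, with a nitro group on the ring carbon opposite. In the trifluoromethyl member it is a carbon bearing three fluorines. Each group sits directly on C1, the atom whose bond to H1 breaks.

In each product, C6 is a methylene carbon holding the former H1, a second hydrogen and the vinyl group. From C6 runs a diene: C4 double-bonded to C3, C3 singly bonded to C7, C7 double-bonded to C1. C1 now carries one hydrogen and the group.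

The energies in both media rest on the geometries optimised in the gas phase; the barriers are given in electronic energy, all of them at B3LYP-D3(BJ)/def2-SVP; a gap is called only where it is larger than 1.0 kcal/mol; both members' barriers are counted from the reactant at its lowest located minimum.

For the 4-nitrophenyl member the barrier in the gas phase is 35.7 kcal/mol, for the trifluoromethyl member it is 40.3 kcal/mol, a gap of 4.6 kcal/mol with the 4-nitrophenyl member as the lower.

The barriers in a conductor-like polarizable continuum model of acetonitrile are 36.5 kcal/mol for the 4-nitrophenyl member and 41.5 kcal/mol for the trifluoromethyl member: the two lie 5.0 kcal/mol apart, and the 4-nitrophenyl member has the lower barrier.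

Going from the gas phase to the conductor-like model of acetonitrile, the barrier of the 4-nitrophenyl member moves by +0.8 kcal/mol, that of the trifluoromethyl member by +1.2 kcal/mol; the gap between the two, counted as the trifluoromethyl member's barrier less the 4-nitrophenyl member's, changes from +4.6 kcal/mol to +5.0 kcal/mol, by 0.4 kcal/mol.

For the 146 pairs counted in this class, which 105 reactions make up, a single barrier moves by a median of 0.4 kcal/mol, the gap of a pair by a median of 0.2 kcal/mol, signs left aside; eight of ten gaps stay within 0.6 kcal/mol; of the 58 pairs whose gap is called in the gas phase, the order in the conductor-like model of acetonitrile is the same in 53, the reverse in none and too close to call in 5; the count takes in this pair too.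

As for a further pair of this class, take the gap in the gas phase as the estimate of the gap in the conductor-like model of acetonitrile, usually to within 0.6 kcal/mol; the barriers themselves move at least twice as far: 0.4 kcal/mol in the median against 0.2 kcal/mol; these numbers leave aside how near the continuum model comes to the truth.

For this pair the gap's move is 0.4 kcal/mol: within the 0.6 kcal/mol that covers eight cases of ten; the pair's order holds: the 4-nitrophenyl member has the lower barrier in the gas phase and in the conductor-like model of acetonitrile.

How often such an estimate holds was counted on some computed cases of the class; for further cases it may hold less often.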